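`N#CC[N:9]=[N+:7]=[N-:5].COC(=O)C[C:3]#[CH:8]>>COC(=O)C[c:3]1[n:5][n:7][n:9](CC#N)[cH:8]1`

`CC(C)[N:9]=[N+:7]=[N-:5].COC(=O)C[C:3]#[CH:8]>>COC(=O)C[c:3]1[n:5][n:7][n:9](C(C)C)[cH:8]1`

Read from left to right, both reactions drawn here are of one class: each is a 1,3-dipolar cycloaddition of an azide to an alkyne.

The single change between the two structures lies on N9, the end nitrogen of the azide that bears carbon: the cyanomethyl member carries there a methylene group joined to a cyano group, the isopropyl member a carbon joined to two methyl groups and one hydrogen. Each azide is a chain of three nitrogens, N9, N7 and N5, drawn with a formal positive charge on N7 and a formal negative charge on N5. The alkyne is the same molecule in both members, a methyl ester whose methylene group links the carbonyl carbon to C3; the triple bond joins C3 to the terminal carbon C8, which bears hydrogen. In both reactions two bonds form, N9-C8 and N5-C3, and no bond is drawn as breaking. The varied group stands directly on N9, an atom that gains a new bond. Each product is a triazole, a five-membered ring of N9, N7, N5, C3 and C8, with the ester-bearing methylene group on C3 and hydrogen on C8. The cyanomethyl member ends with the cyanomethyl group on N9, the isopropyl member with the isopropyl group on N9.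

Either member's barrier starts from the separated molecules; the energies at both levels rest on the geometries optimised at B3LYP-D3(BJ)/def2-SVP; a gap is called only where it is larger than 1.0 kcal/mol; all barriers here are electronic energies in the gas phase.

At B3LYP/def2-SVP the calculation gives 18.5 kcal/mol for the cyanomethyl member and 19.7 kcal/mol for the isopropyl member; between the two lies a gap of 1.2 kcal/mol, the cyanomethyl member being the lower.

At B3LYP-D3(BJ)/def2-SVP the barrier is 13.4 kcal/mol for the cyanomethyl member and 14.0 kcal/mol for the isopropyl member: the two lie 0.6 kcal/mol apart, too close to call.

The change from B3LYP/def2-SVP to B3LYP-D3(BJ)/def2-SVP moves the cyanomethyl member's barrier by -5.1 kcal/mol and the isopropyl member's by -5.7 kcal/mol; with its sign, as the isopropyl member's barrier less the cyanomethyl member's, the gap reads +1.2 kcal/mol and then +0.6 kcal/mol: a move of 0.6 kcal/mol.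

Taking the counted pairs of the class together, 420 pairs of 327 reactions, by size, the median move is 6.4 kcal/mol for a barrier and 0.6 kcal/mol for a gap, and eight gaps of ten move by 1.4 kcal/mol or less; counted over the 213 pairs whose gap is called at B3LYP/def2-SVP: the same order at B3LYP-D3(BJ)/def2-SVP in 163, the other order in 7, too close to call in 43; this pair is one of those counted.

Turning to a further pair of the class, carry the gap over from B3LYP/def2-SVP to B3LYP-D3(BJ)/def2-SVP unchanged and allow 1.4 kcal/mol, which covers eight cases of ten; a single barrier is another matter: its median move, 6.4 kcal/mol, is at least twice the gap's, 0.6 kcal/mol; the 1.4 kcal/mol comes from the spread of the gaps' moves and holds nothing of the error of either level.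

With 0.6 kcal/mol, the move of this pair's gap lies within the 1.4 kcal/mol that eight of ten keep; the pair's order, called at B3LYP/def2-SVP, comes too close to call at B3LYP-D3(BJ)/def2-SVP.

How often such an estimate holds was counted on some computed cases of the class; for further cases it may hold less often.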